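The question: what happens in the step `C[C-:8]([CH:7]=[CH2:2])[N+:5]#[C:3]c1cccc([N+](=O)[O-])c1>>C[C:8]1=[CH:7][CH2:2][C:3](c2cccc([N+](=O)[O-])c2)=[N:5]1`, how far has it come at its transition state, and how high is its barrier?

C3-C2 has to form. It is the one new bond in the drawing, and no bond is drawn as breaking. C3 is the carbon of the triple bond to nitrogen and C2 is the methylene end of the vinyl group on C8, so the new bond joins the two ends of the chain C3, N5, C8, C7, C2. In the same step C8-C7 rises to a double bond and C7-C2 drops to a single bond, while the carbon-nitrogen triple bond becomes a double bond. C8-N5 is drawn single on both sides. The ring of the product `C[C:8]1=[CH:7][CH2:2][C:3](c2cccc([N+](=O)[O-])c2)=[N:5]1` has five atoms, four carbons and one nitrogen. C3 carries a phenyl ring with a nitro group in the meta position, and C8 carries the methyl group. The formal negative charge of the reactant stands on C8, the formal positive charge on N5.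

As drawn, from left to right, this step is a 1,5-electrocyclisation of a C-vinyl nitrile ylide.

For the questions that come now, by bond order is meant the Wiberg bond order in the IAO basis, by charge the IAO charge, at B3LYP-D3(BJ)/def2-SVP. How far apart are the two ends of the new bond at the saddle point, and how far has that bond come? The optimised saddle point holds the two carbons at a C3-C2 distance of 2.46 Å at the transition state, and the finished bond has a C3-C2 distance of 1.51 Å at the product end of the path. In the computed structure one finds C3-C2 with a bond order of 0.30 at the transition state; C3-C2 has covered 24% of the way to its product bond order. What of the bonds around it? Around it stand C8-C7 with a bond order of 1.30 and C7-C2 with a bond order of 1.60, and the ring also holds C8-N5 with a bond order of 1.39.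

Which way do the charges at the ends of the new bond go? At the one end stands C3 with a charge of -0.07 e at the reactant end of the path, then C3 with a charge of 0.01 e at the transition state. The methylene end shows C2 with a charge of -0.29 e at the reactant end of the path, then C2 with a charge of -0.31 e at the transition state.

Where between reactant and product does the saddle point lie? This is an early transition state, and the path has a single stage.

That leaves the energies. The level is ωB97M-V/def2-TZVP//B3LYP-D3(BJ)/def2-SVP in the gas phase, the energies are given in free energy (low modes after Grimme, 1 M) and a barrier is counted from the minimum at the reactant end of the path, unless something else is named. How high is the climb? The calculation gives a barrier that comes to 8.9 kcal/mol above the minimum at the reactant end of the path, in free energy (low modes after Grimme, 1 M) at ωB97M-V/def2-TZVP//B3LYP-D3(BJ)/def2-SVP in the gas phase. Does a continuum medium move the barrier?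

At B3LYP-D3(BJ)/def2-SVP, in electronic energy, the SMD (solvation model based on density) continuum model of acetonitrile in place of the gas phase moves the barrier, counted from the reactant at its lowest located minimum, by 0.1 kcal/mol: the two values count as about the same.

Where does the step end? The path closes with a reaction energy of -50.9 kcal/mol between the minima at the two ends of the path, in free energy (low modes after Grimme, 1 M) at ωB97M-V/def2-TZVP//B3LYP-D3(BJ)/def2-SVP in the gas phase.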